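We put the drawing on the board: `Clc1ccc(Oc2c(Cl)c[c:9]([Cl:8])[c:7](-[c:6]3[c:1]([OH:3])c(Cl)cc(Cl)[cH:2]3)[c:10]2[OH:5])c(Cl)c1`. We begin at the chlorinated ring on the far left, cross the ether oxygen into the middle ring, step around that ring to C7, and arrive at the bond C6-C7, which leads out to the last ring. That bond is our moving part, and everything today turns on it. Both energies and geometries are those of a neural network potential named OrbMol v2. Around C6-C7, C2 bears a hydrogen, C1 bears a hydroxy group, C10 bears a hydroxy group and C9 bears a chlorine. What happens here is a rotation around the bond linking two aromatic rings, through the flat form. In the flat form C1 lines up with C10, and C2 with C9.

The forecaster began from the crowding around the moving bond, with the hydroxyl oxygens meeting on one side and Cl8 squeezing past H2 on the other. That crowding, the forecaster reasoned, held the rings close to perpendicular at the start. Each hydroxyl seemed already occupied by a local contact, the one on C1 with its neighbouring ring chlorine and the one on C10 with the neighbouring ether oxygen, and a tilt of either toward the opposite ring's face was taken to pull the twist a little short of square. For the barrier, chlorine passing hydrogen looked like the costlier contact, one that stretched the bond and bent the rings out of plane. The oxygen pass looked softer, as the hydroxyls could rotate until one donated a hydrogen bond to the other. Against that, the neighbouring chlorine and ether oxygen buttressed both hydroxyls, and giving up the local contacts cost energy. Overall the forecaster placed the molecule among moderately hindered biaryls, with a middling barrier.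

Now we set the calculation beside that reasoning, and we take the geometry first. The twist about C6-C7 is about 70° before the turn, 4° at the saddle point and about 70° after the turn. For the twist at the start the forecast was 78°, about 8° too wide. The torsion angle C1-C6-C7-C9 is -178° at the saddle. Next we go to the contacts, taking each edge of the molecule in turn. At the saddle point, where C1 meets C10, O3···O5 is down to 2.41 Å. Where C2 passes C9, the nearest approach is H2···Cl8 at 2.20 Å. We then look at the ring junction itself, tracing the angle and the bond through the turn. The angle C1-C6-C7 passes from 119° through 128° in the transition state to 119°. At the saddle point C6-C7 measures 1.52 Å; it is 1.48 Å before the turn and 1.48 Å after the turn. With the atoms in place, we turn to the energies. The measure is gas-phase electronic energy, from the first minimum, unless noted. From start to saddle point we read off a barrier of 31.3 kcal/mol in electronic energy. A single initial conformer lies behind the barrier. The guess for the barrier in electronic energy, 18.0 kcal/mol, turned out 13.3 kcal/mol too low. Adding the thermal terms, we arrive at a free energy barrier of 32.0 kcal/mol at 298 K (Grimme's treatment of low modes). The potential imitates ωB97M-V in def2-TZVPD. We finish at the far end of the path and compare it with where we began. End minus start is 0.4 kcal/mol in electronic energy, too little to call one the lower. The free energy of the step at 298 K comes to 0.3 kcal/mol. Only this passage was computed, not the one that brings C1 past C9.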